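Notes to self, nitrone plus nitrile. On the nitrone `C/[CH:6]=[N+:4](/C)[O-:9]`, C6 carries a methyl group and a hydrogen, and N4 carries a methyl group and O9. N4 has the formal plus charge, O9 the formal minus charge. The two methyl groups are drawn trans across the C6-N4 double bond. On the nitrile `COC(=O)[C:5]#[N:8]`, C5 carries a methyl ester group, joined through its carbonyl carbon, and N8 is the bare end of the N8-C5 triple bond. The whole step as drawn: `C/[CH:6]=[N+:4](/C)[O-:9].COC(=O)[C:5]#[N:8]>>COC(=O)[C:5]1=[N:8][C@H:6](C)[N:4](C)[O:9]1`. The step drawn here, read from left to right, is a 1,3-dipolar cycloaddition of a nitrone to a nitrile.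

Now the pairing of the ends. The carbon end of the nitrone, C6, is joined to the nitrogen end of the nitrile, N8. The oxygen end of the nitrone, O9, is joined to the nitrile carbon C5, the atom with the ester on it. Two bonds form: C6-N8 and O9-C5. In the same step C6-N4 drops to a single bond and N8-C5 drops to a double bond. The methyl ester group, the two methyl groups and the hydrogen on C6 stay attached where they are, as drawn. The product `COC(=O)[C:5]1=[N:8][C@H:6](C)[N:4](C)[O:9]1` has a new five-membered ring made of C5, N8, C6, N4 and O9, with no formal charge at N4 or O9. C5 now bears O9 and the ester, and C6, with its hydrogen and methyl group, is now a stereocentre between N4 and N8, drawn as one configuration.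

Electronic energies in the gas phase, barriers from the separated molecules; both levels on geometries from B3LYP-D3(BJ)/def2-SVP. At M06-2X/def2-TZVP this step's barrier is 10.0 kcal/mol, at ωB97M-V/def2-TZVP 8.7 kcal/mol: a move by -1.3 kcal/mol. The 49 steps of its class computed alike show -1.3 kcal/mol in the median for that change, eight of ten between -1.9 kcal/mol and -0.8 kcal/mol: this step lies inside that span. In eight of ten or more of these steps the class's median, added to the barrier at M06-2X/def2-TZVP, gave the barrier at ωB97M-V/def2-TZVP to within 0.6 kcal/mol: on a next step of the class computed alike allow for that much. For this step too the sum came within the allowance: 8.7 kcal/mol, 0.0 kcal/mol from its barrier at ωB97M-V/def2-TZVP; without the median added the miss is 1.3 kcal/mol; this step is itself among the 49 steps counted.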